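Let us take this case slowly, and you start, as always, with the drawings. One partner is `CN(C)C(=O)[CH:1]=[N+:2]=[N-:8]`. C1 carries one hydrogen and the carbonyl carbon of a dimethylamide group, and it is joined to N2, which bears the formal positive charge. N2 is joined in turn to the terminal N8, which bears the formal negative charge. The other partner is `C[C:4]([N+](=O)[O-])=[CH2:3]`. C3 is a plain methylene end. C4 holds a methyl group and a nitro group.

What does the product look like? It is `CN(C)C(=O)[C@H:1]1[N:2]=[N:8][C@@:4](C)([N+](=O)[O-])[CH2:3]1`, a ring of five atoms as drawn: C1, N2, N8, C4 and C3. Two new bonds are needed to close it. C1-C3 forms, and N8-C4 forms. What else do the drawings show? C1-N2 drops to a single bond, and C3-C4 drops to a single bond. At the saddle point the reacting atoms form a ring of five atoms, and the amide carbonyl group is s-trans to the C1-N2 bond.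

So what is open? Does anything lie between the two partners and the ring? Where on the path does the top of the energy profile stand? How high is it? And how far has each of the two new bonds come at that top?

Two conventions, then we walk. On the words, by bond order is meant the Wiberg bond order in the IAO basis. On the energies, the level is B3LYP-D3(BJ)/def2-SVP in the gas phase and the energies are given in electronic energy, unless something else is named; a barrier is counted from the complex of the two partners.

Does the path pause anywhere? In the calculation, the path runs in one stage.

Now watch the two gaps, the one from C1 to C3 and the one from N8 to C4, on the reactant side of the top. There, 23% into the stretch of the path in which the bonds change, the electronic energy at B3LYP-D3(BJ)/def2-SVP in the gas phase stands at 13.6 kcal/mol above the complex of the two partners; C1-C3 is 2.29 Å long (bond order 0.23), N8-C4 is 2.49 Å long (0.12).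

Where is the top itself? The computed path shows that the transition state comes at 36% of the stretch of the path in which the bonds change. And judged by how far the bond changes have come, the transition state is early.

How do the two new bonds stand against each other there? You can read it from the bond orders: at the transition state, N8-C4 is less advanced than C1-C3.

Next, keep your eye on the same two gaps on the product side of the top. At that place, 50% into the stretch of the path in which the bonds change, the electronic energy at B3LYP-D3(BJ)/def2-SVP in the gas phase stands at 12.3 kcal/mol above the complex of the two partners; C1-C3 is 1.93 Å long (bond order 0.65), N8-C4 is 2.25 Å long (0.37).

You may also ask where each new bond reaches its midpoint. For the carbon-carbon bond, C1-C3 is half changed at 41% of the stretch of the path in which the bonds change. For the nitrogen-carbon bond, N8-C4 is half changed at 61% of that stretch.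

That leaves the height. The path's own top corresponds to a barrier of 15.5 kcal/mol in electronic energy above the complex of the two partners at B3LYP-D3(BJ)/def2-SVP in the gas phase. On the same geometries, the second method yields a barrier of 17.8 kcal/mol in electronic energy above the complex of the two partners at ωB97M-V/def2-TZVP//B3LYP-D3(BJ)/def2-SVP in the gas phase.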